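`O=[N+]([O-])c1ccc(-c2ccc[c:5]([C:6](=O)[N:1]=[N+:8]=[N-:9])c2)cc1`

Three bonds at the labelled atoms have to be made or broken, C5-N1, C5-C6 and N1-N8, and the drawing carries those labels: `O=[N+]([O-])c1ccc(-c2ccc[c:5]([C:6](=O)[N:1]=[N+:8]=[N-:9])c2)cc1>>[N:9]#[N:8].O=[N+]([O-])c1ccc(-c2ccc[c:5]([N:1]=[C:6]=O)c2)cc1`. As drawn, from left to right, this step is a Curtius rearrangement. One molecule stands on the left and two stand on the right. The left-hand molecule is an acyl azide. Its carbonyl carbon C6 has a double bond to oxygen, a single bond to the ring carbon C5 and a single bond to N1, the inner nitrogen of the azide chain N1, N8, N9. As drawn, N8 carries a positive formal charge and N9 a negative one. C5 belongs to a benzene ring, and a second benzene ring is attached to that ring meta to C5. This second ring has a nitro group para to the link between the rings. None of the atoms C5, C6, N1, N8 and N9 carries a hydrogen. On the right, C5-N1 forms, C5-C6 breaks and N1-N8 breaks. C5 passes from C6 to N1. C6-N1 rises to a double bond, and C6 now stands between N1 and oxygen with a double bond to each. The larger product is an aryl isocyanate, with N1 on the ring at C5. The smaller product is dinitrogen, made of N8 and N9, with a triple bond between these two atoms where the azide chain had a double bond.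

The two levels differ in how the energy is computed, not in the structures: the geometries are those of B3LYP-D3(BJ)/def2-SVP; each reaction energy is taken between the separate, relaxed molecules of the two sides; all energies are electronic energies in the gas phase. This step's reaction energy reads -47.2 kcal/mol at B3LYP/def2-SVP and -44.0 kcal/mol at B3LYP-D3(BJ)/def2-SVP; that is a shift of +3.2 kcal/mol. Among the 224 steps counted for this class, the same change of level shifts the reaction energy by +3.2 kcal/mol in the median, by +2.4 kcal/mol to +3.8 kcal/mol in eight of ten; among those counted, this step lies inside that span. As to a further step of the class, the estimate of the reaction energy at B3LYP-D3(BJ)/def2-SVP is the value at B3LYP/def2-SVP plus 3.2 kcal/mol, give or take 0.8 kcal/mol, as far as that span reaches from the median; that margin is on the change of level alone. On this step -47.2 kcal/mol plus 3.2 kcal/mol gives -44.0 kcal/mol, which is the value computed at B3LYP-D3(BJ)/def2-SVP to the tenth. This step's reaction energy is better taken from ωB97M-V/def2-TZVP, which on the same geometries gives -52.9 kcal/mol.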